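Look at the two molecules as drawn: a penta-allene chain carrying an ethyl end, and formic acid with its carbonyl group. Here is the whole step: `O[CH:5]=[O:6].C=[C:7]=[CH:8][CH2:9]C>>C=[C:7]([CH:5](O)[OH:6])/[CH:8]=[CH:9]\C`. To name them, partner A is `C=[C:7]=[CH:8][CH2:9]C`, which bears H9, C7, C8 and C9, and partner B is `[O:6]=[CH:5]O`, which bears C5 and O6. In the drawing C5-C7 forms, O6-H9 forms and C9-H9 breaks, and the reacting atoms make a ring of six atoms at the transition state. The product is a diene whose inner carbon carries a carbon with two hydroxyl groups. For the start of the path, note that at the reactant end of the path the two partners lie side by side in one complex.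

The Wiberg bond orders (IAO basis, at B3LYP-D3(BJ)/def2-SVP) of the bonds that change, each at the reactant end of the path, at the transition state and at the product end: C5-C7 0.00, 0.48, 0.97; O6-H9 0.01, 0.35, 0.85; C9-H9 0.93, 0.49, 0.00; C7-C8 1.88, 1.40, 1.06; C8-C9 1.01, 1.32, 1.87; C5-O6 1.81, 1.37, 0.97.

Which of the three bonds, C5-C7, O6-H9 or C9-H9, has come furthest at the saddle point? The calculation finds that the bonds that form or break have come about equally far at the transition state: between 41% and 49% of their change in bond order. C5-C7 joins the carbonyl carbon to the central carbon of the allene, while H9 travels from the methylene carbon C9 to the carbonyl oxygen O6. In the ring of reacting atoms, the synchronicity at the transition state is 0.95: it is counted only over the bonds that form or break (C5-C7, O6-H9 and C9-H9), not over those that only change their order, and 1 would mean that all of them have gone through the same share of their change in bond order. Now think of each molecule alone, the allene chain with its C9-H9 bond stretched and the acid with its carbonyl group opened. In the computed transition state, to reach its shape at the transition state partner A needs 38.2 kcal/mol of electronic energy and partner B 19.1 kcal/mol at B3LYP-D3(BJ)/def2-SVP in the gas phase: the larger part of the distortion is partner A's. Set beside that cost stands an electronic interaction energy of -23.4 kcal/mol between the two distorted partners at the transition state at B3LYP-D3(BJ)/def2-SVP in the gas phase.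

In e, and in the order reactant end of the path, transition state, product end, the named atoms bear these IAO charges, at B3LYP-D3(BJ)/def2-SVP: C7 0.00, -0.04, 0.00; C8 -0.17, -0.06, -0.17; C9 -0.22, -0.23, -0.11; H9 0.15, 0.24, 0.34; O6 -0.45, -0.49, -0.53; C5 0.41, 0.33, 0.28.

Which atom of the allene chain stands out at the saddle point? C8 is the allene carbon bearing one hydrogen, placed between the central carbon C7 and the methylene carbon C9. On this atom, C8 is more positive at the transition state than at either end of the path: by 0.11 e than at the reactant end, by 0.11 e than at the product end. You have now seen the ring of six atoms through its bonds and its atoms, from C5 round to H9. For the climb to that ring the computed result is a 39.6 kcal/mol barrier in electronic energy above the separated molecules at ωB97M-V/def2-TZVP//B3LYP-D3(BJ)/def2-SVP in the gas phase.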